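To the forecaster, the first place to look in `C/[CH:1]=[CH:4]\[CH:7]=[CH2:6].FC(F)[CH:3]=[O:5]>>C[C@@H:1]1[CH:4]=[CH:7][CH2:6][O:5][C@H:3]1C(F)F` was the carbonyl. As drawn, from left to right, this step is a hetero-Diels-Alder reaction of a diene with a heterodienophile. Partner A is `[CH2:6]=[CH:7]/[CH:4]=[CH:1]\C`, which bears C1, C4, C6 and C7, and partner B is `[O:5]=[CH:3]C(F)F`, which bears C3 and O5. C1 carries the methyl group, C3 carries the difluoromethyl group, and C6 is the methylene end of the diene. Two bonds form, C1-C3 and C6-O5, and a ring of six atoms closes through C1, C4, C7, C6, O5 and C3. C3-O5, C1-C4 and C6-C7 drop to single bonds, while C4-C7 rises to a double bond.

The forecaster reasoned that the difluoromethyl group would pull electron density away from the carbonyl and lower its acceptor orbital. It reasoned that the alkyl substituent would make partner A electron-rich at its ends. Partner A should then donate into the carbonyl. The forecaster argued that C3 would be the dominant acceptor site and, probably mistakenly, that C1 would be the strongest donor, a role that in such a diene usually falls to the unsubstituted end, C6. On the forecaster's premise, C1-C3 should then be the more developed of the two new bonds at the transition state, and C6-O5 should trail it. Both distances were expected to lie in the range of partial bonding. The forecaster also expected the methyl group on C1 to resist the approach of C3. That resistance should lengthen C1-C3 somewhat, and it should raise the barrier as well. The forecaster concluded that the transition state would be central, with bond formation moving on further at the carbon side than at the oxygen side.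

The calculation takes these questions up one at a time, and the transition state it describes is endo. For the energies that follow, energies are given in electronic energy at ωB97M-V/def2-TZVP//B3LYP-D3(BJ)/def2-SVP in the gas phase and a barrier is counted from the separated molecules, unless something else is named. Among the orbitals of the separate molecules stand the HOMO of partner A at -6.3 eV at B3LYP-D3(BJ)/def2-SVP and the LUMO of partner A at -0.8 eV at B3LYP-D3(BJ)/def2-SVP. Across from them lie the HOMO of partner B at -7.9 eV at B3LYP-D3(BJ)/def2-SVP and the LUMO of partner B at -1.9 eV at B3LYP-D3(BJ)/def2-SVP. Between these frontier levels, the gap from the HOMO of partner B to the LUMO of partner A at B3LYP-D3(BJ)/def2-SVP, 7.1 eV, is larger than the gap from the HOMO of partner A to the LUMO of partner B at B3LYP-D3(BJ)/def2-SVP, 4.4 eV.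

The climb itself comes next. When the saddle point is split into its two partners, the 30.3 kcal/mol of electronic energy to distort partner A, the 14.8 kcal/mol of electronic energy to distort partner B and the electronic interaction energy of -27.4 kcal/mol between them add up to the barrier of 17.7 kcal/mol in electronic energy above the separated molecules at B3LYP-D3(BJ)/def2-SVP in the gas phase. Level after level on the same structures (the saddle point and the minima on both sides, from B3LYP-D3(BJ)/def2-SVP), the barrier in electronic energy above the separated molecules in the gas phase reads 17.7 kcal/mol at B3LYP-D3(BJ)/def2-SVP, 22.0 kcal/mol at B3LYP-D3(BJ)/def2-TZVP, 20.7 kcal/mol at M06-2X/6-311+G(d,p), 22.5 kcal/mol at M06-2X/def2-TZVP and 23.0 kcal/mol at ωB97M-V/def2-TZVP. The blind forecast of 28.0 kcal/mol for the barrier in electronic energy above the separated molecules at ωB97M-V/def2-TZVP//B3LYP-D3(BJ)/def2-SVP in the gas phase lies 5.0 kcal/mol over the calculated value. The step as a whole carries a -33.1 kcal/mol reaction energy at ωB97M-V/def2-TZVP//B3LYP-D3(BJ)/def2-SVP in the gas phase, in electronic energy, between the separate, relaxed molecules of the two sides.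

The geometry of the saddle point answers the question of distances. The optimised structure has C1-C3 measuring 2.02 Å at the transition state, with C1-C3 measuring 1.54 Å at the product end of the path for comparison. The blind forecast of 2.12 Å for C1-C3 at the transition state is 0.10 Å longer than the calculated value and counts as a hit. The other new bond shows C6-O5 measuring 2.09 Å, beside C6-O5 measuring 1.41 Å at the product end of the path. The blind forecast of 2.32 Å for C6-O5 at the transition state is 0.23 Å longer than the calculated value.

How far the electrons have moved is a separate matter. By bond order is meant the Wiberg bond order in the IAO basis, by charge the IAO charge, at B3LYP-D3(BJ)/def2-SVP. The saddle point carries a C1-C3 bond order of 0.47 at the transition state and a C6-O5 bond order of 0.34. On the carbonyl, the computed structure has a C3-O5 bond order of 1.44. Along the diene chain stand a C1-C4 bond order of 1.34, a C4-C7 bond order of 1.44 and a C7-C6 bond order of 1.48. Between the two molecules, partner A has given up 0.25 e of charge at the transition state, and correspondingly partner B has taken up 0.25 e of charge at the transition state. The carbonyl carbon runs from a charge of 0.24 e on C3 at the reactant end of the path to a charge of 0.13 e on C3 at the transition state. For the oxygen atom the pair is a charge of -0.35 e on O5 at the reactant end of the path and a charge of -0.44 e on O5 at the transition state.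

The last question concerns the whole path and the place of the saddle point on it. Along the path the bonds change in one stage. C1-C3 has made 48% of its change in bond order at the transition state, and C6-O5 has made 35% of its change in bond order. The two forming bonds have made 41% of their change in bond order on average. The blind forecast that the transition state would be central holds: the saddle point is central.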